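How far along its path does the saddle point of this step lie, and where does that place the step among its like?

Start at the reactant end of the path, where every bond still stands as the left side of this reaction draws it: `COC/[CH:4]=[O+:1]/[BH-:7](C)C>>COC[CH2:4][O:1][B:7](C)C`.

As drawn, from left to right, this step is a hydride shift from boron to carbon in the Lewis adduct of a borane and a carbonyl compound.

Read the left side atom by atom. The reactant is one molecule, the adduct of dimethylborane and methoxyacetaldehyde. Its carbonyl oxygen, O1, is joined to the boron atom B7 and carries a formal positive charge, while B7 carries a formal negative charge. B7 has four neighbours: O1, the hydrogen H7 and two methyl groups. The carbonyl carbon C4 has three neighbours: O1, through a double bond, a hydrogen of its own, and a methylene group. That methylene group carries a methoxy group, so the ether oxygen stands two bonds away from C4. B7 and C4 are both joined to O1 and have no bond to each other, which makes B7-O1-C4 a chain of three atoms. H7 stands at the boron end of that chain.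

Now read the right side. The product is again one molecule, an open chain with no formal charges. H7 has moved from one end of the chain to the other: the new bond H7-C4 forms and B7-H7 breaks. C4-O1 drops to a single bond. C4 is now a methylene carbon bearing the former H7 and its original hydrogen, and it stays joined to O1 and to the methylene group that carries the methoxy group. B7 has three neighbours, O1 and the two methyl groups. B7-O1 is drawn as a single bond on both sides of the reaction. The methoxy group and the two methyl groups on boron appear unchanged on both sides.

So one bond forms and one breaks, and both involve H7. How far have H7-C4 and B7-H7 come at the saddle point?

At B3LYP-D3(BJ)/def2-SVP in the gas phase: electronic energies, counted from the minimum at the reactant end of the path; a bond's progress is the share made of its change in Wiberg bond order between the path's two ends.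

10.8 kcal/mol up to the saddle point, -46.7 kcal/mol from end to end of the path.

At the saddle point H7-C4 measures 1.94 Å (bond order 0.10) and B7-H7 measures 1.26 Å (bond order 0.80).

At the saddle point the two forming and breaking bonds have come 12% of their way on the mean; its class, 85 steps computed alike, has a median of 10%, with eight of ten from 4% to 14%: this step lies inside that span.

These steps split at their median reaction energy, -37.5 kcal/mol: the more downhill half has its saddle points at a median of 12%, the other half at 10%: 2 points apart, the more downhill half the further along, but step by step the tie is weak (a correlation of -0.16 between reaction energy and progress; short of -0.50): in this class the two halves do not part clearly; this step is of the more downhill half.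

Three classes computed alike, in the order of their median reaction energies, each with that median and with the median of how far the bonds have come at its saddle points: this step's class, 85 steps: -37.5 kcal/mol, 10%; a six-electron ring closure of a dienylketene to a cyclohexa-2,4-dienone, 118 steps: -28.6 kcal/mol, 27%; a retro-Diels-Alder loss of an alkyne from a 7-oxanorbornadiene to a furan, 181 steps: +11.1 kcal/mol, 60%.

On a next step of this step's class allow for 6 points to either side of the class's median: eight of ten or more of its steps lie within that.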